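The reaction `CC/[N:9]=[C:7](\C)[N:4](c1ccco1)[C:5](C)=O>>CC[N:9](/[C:7](C)=[N:4]/c1ccco1)[C:5](C)=O` requires one bond to be made, C5-N9, and one to be broken, C5-N4. As drawn, from left to right, this step is a 1,3-shift of an acyl group between the two nitrogens of an amidine. The reactant `CC/[N:9]=[C:7](\C)[N:4]([C:5](C)=O)c1ccco1` is a neutral molecule built around C7, a carbon that bears a methyl group and stands between two nitrogens. C7 has a double bond to N9 and a single bond to N4. N9 has two neighbours, C7 and the methylene carbon of an ethyl group. N4 has three neighbours: C7, the carbonyl carbon C5 and a furan ring. This furan ring is a five-membered ring with one oxygen, and it is attached to N4 through the ring carbon next to that oxygen. C5 belongs to an acetyl group, bearing a methyl group and a doubly bonded oxygen, and it keeps both of these through the step. The atoms N9, C7, N4 and C5 form an open chain in that order, and the new bond joins the two ends of this chain. C5-N4 breaks, C5-N9 forms, N4-C7 rises to a double bond and C7-N9 drops to a single bond. The furan ring, the ethyl group and the methyl group on C7 keep their bonds as drawn, and no formal charge appears on either side. The product `CC[N:9]([C:5](C)=O)/[C:7](C)=[N:4]/c1ccco1` is an isomer of the reactant, with the acetyl group now on N9, which has three neighbours: the ethyl group, C5 and C7. N4 bears the furan ring and has a double bond to C7. Gas phase, electronic energies, barriers from the reactant at its lowest located minimum; the geometries come from B3LYP-D3(BJ)/def2-SVP. From B3LYP-D3(BJ)/def2-SVP to B3LYP-D3(BJ)/def2-TZVP this step's barrier goes from 24.4 kcal/mol to 24.7 kcal/mol: by +0.3 kcal/mol. Among the 49 steps of its class computed alike the median move is +0.2 kcal/mol; between -0.4 kcal/mol and +1.0 kcal/mol lie eight of ten: this step lies inside that span. The class's median move, +0.2 kcal/mol, is small: what counts on a next step of this class computed alike is the allowance: the barrier at B3LYP-D3(BJ)/def2-SVP with the median added came within 0.8 kcal/mol of the barrier at B3LYP-D3(BJ)/def2-TZVP in eight of ten or more of these steps. This step's own sum, 24.6 kcal/mol, misses its barrier at B3LYP-D3(BJ)/def2-TZVP by 0.1 kcal/mol: within the allowance; with nothing added the two barriers lie 0.3 kcal/mol apart; this step is itself among the 49 steps counted.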